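`C=CC(=C)/[C-:6]=[O+:8]/[C:5](=O)O`

Three atoms make up the ring in which everything here happens: C5, C6 and O8. Nothing is taken on trust in what follows; each question waits for its number.

What do the drawn structures alone say? The reactant is `C=CC(=C)/[C-:6]=[O+:8]/[C:5](=O)O`. In it O8 carries a formal positive charge and stands between two carbons: C6, which carries the formal negative charge and bears the diene chain, and C5, the carbon of the carboxylic acid group. The product is `C=CC(=C)[C:6](=[O:8])[C:5](=O)O`. There C5 is attached to C6, and O8 has become a carbonyl oxygen on C6 alone. So the acid group moves from oxygen to the neighbouring carbon. C5-C6 forms. C5-O8 breaks. At the saddle point C5 is in contact with both of its partners, which closes the ring of three atoms.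

That leaves open what the drawing cannot tell. How high is the barrier? Where on the path does the transition state lie? How do the two bonds at C5 stand relative to each other when the top is reached? Is there any resting place on the way?

Two conventions have to be fixed so that the numbers can be read. On the bonds: by bond order is meant the Wiberg bond order in the IAO basis, by charge the IAO charge. On the energies: unless something else is named, an energy here is an electronic energy at B3LYP-D3(BJ)/def2-SVP in the gas phase, and a barrier is counted from the minimum at the reactant end of the path.

Where do the atoms stand near the reactant end? The thing to look at is the gap between C5 and C6 and the hold that O8 has on C5. The calculation gives that at 3% of the stretch of the path in which the bonds change the electronic energy at B3LYP-D3(BJ)/def2-SVP in the gas phase is 2.8 kcal/mol above the minimum at the reactant end of the path, with C5-C6 at 2.16 Å (bond order 0.04), C5-O8 at 1.40 Å (0.87).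

Next to be known is the position of the top. According to the calculation, the transition state comes at 59% of the stretch of the path in which the bonds change, and judged by how far the bond changes have come, the transition state is central. What does C5 look like there, held between its two partners? The calculation finds that at 59% of the stretch of the path in which the bonds change the electronic energy at B3LYP-D3(BJ)/def2-SVP in the gas phase is 13.9 kcal/mol above the minimum at the reactant end of the path, with C5-C6 at 1.76 Å (bond order 0.48), C5-O8 at 1.50 Å (0.66). As for the two bonds relative to each other, at the transition state, C5-O8 is less advanced than C5-C6. A sceptic asks for the marks on the path as well: C5-C6 is half changed at 58% of the stretch of the path in which the bonds change, and C5-O8 is half changed at 71% of that stretch.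

Does the system pause anywhere between the ends? By the calculation, the path runs in one stage.

Now the height. The calculation gives a barrier of 13.9 kcal/mol in electronic energy above the minimum at the reactant end of the path at B3LYP-D3(BJ)/def2-SVP in the gas phase. How does that number stand up to a second method on the same geometry? That check gives a barrier of 14.8 kcal/mol in electronic energy above the minimum at the reactant end of the path at ωB97M-V/def2-TZVP//B3LYP-D3(BJ)/def2-SVP in the gas phase.

One look remains, beyond the top, again at the two distances from C5. The calculation shows that at 75% of the stretch of the path in which the bonds change the electronic energy at B3LYP-D3(BJ)/def2-SVP in the gas phase is 8.6 kcal/mol above the minimum at the reactant end of the path, with C5-C6 at 1.64 Å (bond order 0.74), C5-O8 at 1.63 Å (0.42).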